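How high is the barrier in this cobalt step? Here is the step, from the hydride alkene complex to the alkyl complex: `[CoH:3]<-1(<-[C-]#[O+])(<-[P:5](C)(c2ccccc2)C)(<-[C-]#[O+])<-[CH2:4]=[CH:2]1Cn1/c(=C\c2ccc(cc2)OC)c(=O)[nH]/c(=C\CCC)c1=O>>[Co:3]([C@@H:2](Cn1/c(c(=O)[nH]/c(c1=O)=C\CCC)=C\c1ccc(OC)cc1)[CH3:4])(<-[C-]#[O+])(<-[C-]#[O+])<-[P:5](C)(c1ccccc1)C`. Arrows in the drawing mark ligand atoms that lend electrons to the metal, and neighbouring carbons with arrows are held side-on as one unit. What happens here is a hydride shift from cobalt to the end carbon of a bound alkene. In the starting complex Co3 carries dimethylphenylphosphine and two carbon monoxide ligands, and the same cobalt also holds H3 and the alkene C2-C4. The alkene is the end of an allyl group. C2 carries a methylene group tied to a nitrogen of a six-membered diketopiperazine ring. That ring has a second nitrogen bearing hydrogen, and its remaining carbons carry a methoxybenzylidene group and a butylidene group. In the end structure C2 is bonded directly to Co3, C4 has become a methyl group, and C2 is drawn as a stereocentre. The atoms to watch are H3, C4 and Co3: C4-H3 forms while Co3-H3 and Co3-C4 turn into an agostic contact. The neural network potential OrbMol v2 gave both geometries and energies; OrbMol v2 aims to copy ωB97M-V/def2-TZVPD, and a small network taught at this level on like steps corrected both geometries and energies.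

The drawing leaves several matters open. How does the alkene lie on the metal at the start? The alkene starts lined up with the bond from Co3 to H3. Where does the phosphine stand? At the start P5 stands beside H3 on Co3, and at the end it still stands beside H3. How many ligand arrangements went into the calculation? One arrangement of the ligands was computed. Which spin state does the complex carry? All three points were computed with paired spins, as a singlet. Does cobalt let go of the new methyl group at the finish? Though it is not drawn, at the end H3 and C4 are still held by Co3, an agostic contact.

Now the shape, starting with the moving hydrogen. Co3-H3 is 1.48 Å at the outset, 1.50 Å at the top and 1.75 Å at the finish. At the top C4-H3 is 1.67 Å, at the finish 1.16 Å. Next come the metal and the alkene carbons. Co3-C4 runs from 2.20 Å through 2.11 Å at the top to 2.21 Å. At the top Co3-C2 is 2.06 Å, at the finish 1.96 Å. At the outset C2-C4 is 1.36 Å, at the top 1.40 Å, at the finish 1.50 Å. The phosphine and the angles finish the picture. Co3-P5 moves from 2.17 Å at the outset to 2.21 Å at the top and to 2.24 Å at the finish. The angle C2-Co3-H3 measures 89° at the top, and the angle Co3-H3-C4 measures 84° at the top.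

The measure is gas-phase electronic energy, from the first minimum. The step passes through a saddle point 2.9 kcal/mol above the start. The barrier belongs to one initial conformer. The end lies 6.7 kcal/mol below the start. The same saddle point gives 9.6 kcal/mol for the reverse step. A last word for your notes. In one direction, forward or back, the barrier lies near the error of the method. Electronic energies contain no zero-point energy, and a hydrogen moves in this step. What about the exocyclic alkenes on the ring? No other reactive group of the molecule was tested.

The drawing fixed which carbon ends on cobalt, and the calculation did not choose it.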